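`C[C:9](=O)[O:4]/[C:5](C)=[C:2](/Br)[C:8](C(F)(F)F)=[O:1]>>C[C:9](=O)[O:1]/[C:8](C(F)(F)F)=[C:2](/Br)[C:5](C)=[O:4]`

`C[C:9](=O)[O:4]/[C:5](C)=[C:2](/F)[C:8](C(F)(F)F)=[O:1]>>C[C:9](=O)[O:1]/[C:8](C(F)(F)F)=[C:2](/F)[C:5](C)=[O:4]`

As drawn, from left to right, either reaction is a 1,5-shift of an acyl group between the two oxygens of an enol ester of a 1,3-dicarbonyl compound.

One atom separates the bromo member from the fluoro member: the halogen on C2, bromine in the bromo member and fluorine in the fluoro member. The rest of the two drawings is identical. Each starting molecule has a chain of three carbons, C8, C2 and C5, with a double bond between C5 and C2. C8 carries a trifluoromethyl group and the carbonyl oxygen O1. C5 carries a methyl group and O4, and O4 is bonded to C9, the carbonyl carbon of an acetyl group. In both reactions the acetyl group shifts from O4 to O1: O1-C9 forms and O4-C9 breaks. Along the chain, C8-C2 and C5-O4 each rise to a double bond, while O1-C8 and C2-C5 each drop to a single bond. The halogen sits on C2, the middle carbon of the chain. That carbon is bonded directly to C5 and C8, the two carbons that bear the oxygens, and it is two bonds away from O1 and from O4. Each product is again an enol ester: the acetyl group sits on O1, next to the trifluoromethyl group on C8, and C5 is now a ketone carbon bearing its methyl group.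

A gap is called only where it is larger than 1.0 kcal/mol; the geometries come from B3LYP-D3(BJ)/def2-SVP for both levels; the barriers are told in electronic energy, in the gas phase; a barrier means, for both members, the height above the reactant at its lowest located minimum.

At B3LYP-D3(BJ)/def2-SVP the calculation gives 13.4 kcal/mol for the bromo member and 15.7 kcal/mol for the fluoro member; the bromo member's is the lower by 2.3 kcal/mol.

At B3LYP-D3(BJ)/def2-TZVP one finds a barrier of 12.6 kcal/mol for the bromo member and of 15.3 kcal/mol for the fluoro member, a gap of 2.7 kcal/mol with the bromo member as the lower.

With the change of level the bromo member's barrier moves by -0.8 kcal/mol and the fluoro member's by -0.4 kcal/mol; the fluoro member's barrier less the bromo member's makes a gap of +2.3 kcal/mol before the change and of +2.7 kcal/mol after, a move of 0.4 kcal/mol.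

For the 311 pairs counted in this class, which 235 reactions make up, by size, the median move is 0.3 kcal/mol for a barrier and 0.3 kcal/mol for a gap, and eight gaps of ten move by 0.7 kcal/mol or less; among the 175 pairs with a called gap at B3LYP-D3(BJ)/def2-SVP the order is the same at B3LYP-D3(BJ)/def2-TZVP for 144, the other way round for none and too close to call for 31; this pair is one of those counted.

Turning to a further pair of the class, the estimate of the gap at B3LYP-D3(BJ)/def2-TZVP is the gap at B3LYP-D3(BJ)/def2-SVP, to within 0.7 kcal/mol in eight cases of ten; against a gap's 0.3 kcal/mol, a barrier's own median move is 0.3 kcal/mol: no more; none of these numbers says how accurate either level is.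

Worked on this pair: a move of 0.4 kcal/mol, within the 0.7 kcal/mol that eight of ten keep; the pair's order holds: the bromo member has the lower barrier at B3LYP-D3(BJ)/def2-SVP and at B3LYP-D3(BJ)/def2-TZVP.

How often such an estimate holds was counted on some computed cases of the class; for further cases it may hold less often.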